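`C[CH:9](C)[C@@H:3](C=O)[O:4][CH:2]=[O:6]`

C3 is the atom to look at in both structures. In the formyl member, `C[CH:9](C)[C@@H:3](C=O)[O:4][CH:2]=[O:6]`, it bears a formyl group; in the phenyl member, `C[CH:9](C)[C@H:3]([O:4][CH:2]=[O:6])c1ccccc1`, it bears a phenyl ring. Each C3 also bears O4, the ester oxygen of a formate group, and a hydrogen. Its other neighbour is C9, which carries two methyl groups and H9. O4 is joined to C2, and C2 is double-bonded to O6.

Drawn for the formyl member, the step is `C[CH:9](C)[C@@H:3](C=O)[O:4][CH:2]=[O:6]>>C[C:9](C)=[CH:3]C=O.[O:4]=[CH:2][OH:6]`. H9-O6 forms, H9-C9 breaks and C3-O4 breaks, C9-C3 and C2-O4 rise to double bonds, and C2-O6 drops to a single bond. At the transition state the reacting atoms form a ring of six atoms. The one change between the members sits on C3, an atom that loses a bond.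

What should the group on C3 do to the barrier? The forecaster reasoned that C3 would carry a share of positive charge at the transition state. It expected the phenyl ring to spread that charge over the ring and to conjugate with the new double bond. The forecaster thought that a formyl group would pull electron density from C3 and make that charge costly. The forecaster expected the phenyl member to have the lower barrier, and it guessed a size for the gap between the two.

Energies are given in electronic energy at ωB97M-V/def2-TZVP//B3LYP-D3(BJ)/def2-SVP in the gas phase and a barrier is counted from the reactant at its lowest located minimum, unless something else is named. The blind forecast that the phenyl member would have the lower barrier holds: the barrier in electronic energy above the reactant at its lowest located minimum at ωB97M-V/def2-TZVP//B3LYP-D3(BJ)/def2-SVP in the gas phase for the formyl member, 56.1 kcal/mol, is higher than that for the phenyl member, 52.5 kcal/mol. Turning to the size of the gap: the blind forecast of 5.0 kcal/mol for the gap by which the phenyl member would lie below the other, both barriers taken in electronic energy above the reactant at its lowest located minimum at ωB97M-V/def2-TZVP//B3LYP-D3(BJ)/def2-SVP in the gas phase, came out 1.4 kcal/mol too large, which counts as a hit. Set side by side in the calculation, the barrier in electronic energy above the reactant at its lowest located minimum at ωB97M-V/def2-TZVP//B3LYP-D3(BJ)/def2-SVP in the gas phase of the formyl member lies 3.6 kcal/mol above that of the phenyl member.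

What differs at the two transition states? For these structures, charges are IAO charges and bond orders are Wiberg bond orders in the IAO basis, at B3LYP-D3(BJ)/def2-SVP. The group that varies stands on C3. The bond to ask about is C3-O4. C3-O4 at the transition state of the phenyl member, 2.19 Å, is longer than that bond at the transition state of the formyl member, 2.06 Å. How does that bond stand against the two bonds at H9 in the phenyl member? At the transition state of the phenyl member, C3-O4 is further along than H9-O6, and C3-O4 is further along than H9-C9 at the transition state of the phenyl member. Then come the bonds at H9 across both members. The two members are about the same in the H9-O6 distance, the H9-C9 distance, the charge on H9 and the charge on C9, all at the transition state. The transition state is central in both members.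

Which reacting atoms come next? C3, O4 and O6, each at an end of a bond that forms or breaks. The charge on C3 at the transition state of the phenyl member, 0.10 e, is more positive than that at the transition state of the formyl member, 0.04 e. The charge on O4 at the transition state of the phenyl member, -0.50 e, is more negative than that at the transition state of the formyl member, -0.47 e, and the charge on O6 at the transition state of the phenyl member, -0.50 e, is more negative than that at the transition state of the formyl member, -0.46 e.

Where does the step end? Each member ends in two separate molecules, one of them formic acid. The reaction energy in electronic energy between the separate, relaxed molecules of the two sides at ωB97M-V/def2-TZVP//B3LYP-D3(BJ)/def2-SVP in the gas phase for the formyl member, 12.0 kcal/mol, is lower than that for the phenyl member, 16.0 kcal/mol. One more comparison of the two barriers remains: the barrier in electronic energy above the reactant at its lowest located minimum at B3LYP-D3(BJ)/def2-SVP in the gas phase for the phenyl member, 46.1 kcal/mol, is lower than that for the formyl member, 50.0 kcal/mol.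

Does the C3-O4 distance at the transition state go along with the barrier in this pair?

In this pair the lower barrier in electronic energy above the reactant at its lowest located minimum at ωB97M-V/def2-TZVP//B3LYP-D3(BJ)/def2-SVP in the gas phase goes with the longer C3-O4 distance at the transition state.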